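`O=c1o[cH:7][cH:5][cH:4][cH:6]1.[CH:3]#[CH:2]`

Two bonds have to be made in this step, C6-C3 and C7-C2, and four others change their order: `O=c1o[cH:7][cH:5][cH:4][cH:6]1.[CH:3]#[CH:2]>>O=C1O[C@H:7]2[CH:5]=[CH:4][C@@H:6]1[CH:3]=[CH:2]2`. As drawn, from left to right, this step is a Diels-Alder reaction of a 2-pyrone with an alkyne.

The pyrone `O=c1[cH:6][cH:4][cH:5][cH:7]o1` is a six-membered ring of five carbons and one oxygen. Going round it, we meet the unlabelled carbonyl carbon, the ring oxygen, C7, C5, C4 and C6, and then the carbonyl carbon again. Written with localised bonds, the ring has two carbon-carbon double bonds, C5-C7 and C6-C4, linked by the single bond C4-C5. The ester group spans the remaining stretch of the ring, between C6 and C7. Each of the four labelled ring carbons bears one hydrogen. The two carbons that take the new bonds have different neighbours: C6 is attached to the carbonyl carbon, and C7 to the ring oxygen. The alkyne `[CH:3]#[CH:2]` is acetylene itself, with the triple bond C3-C2 and one hydrogen on each carbon.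

C3 joins C6, and C2 joins C7. C5-C7 and C6-C4 drop to single bonds, C4-C5 rises to a double bond, and C3-C2 goes from a triple to a double bond. The ester group keeps all its bonds.

The product `O=C1O[C@H:7]2[CH:5]=[CH:4][C@@H:6]1[CH:3]=[CH:2]2` has a new six-membered ring of carbons, C6, C3, C2, C7, C5 and C4, and the ester group bridges it between C6 and C7. C6 now bears a hydrogen, the carbonyl carbon, C4 and C3, all by single bonds. C7 bears a hydrogen, the ring oxygen, C5 and C2, also by single bonds.

On geometries from B3LYP-D3(BJ)/def2-SVP throughout: electronic energies in the gas phase, with barriers from the separated molecules. This step's barrier reads 19.6 kcal/mol at B3LYP-D3(BJ)/def2-SVP and 22.3 kcal/mol at B3LYP-D3(BJ)/def2-TZVP, a move by +2.7 kcal/mol. Of its class 77 steps are computed alike: for them that move has a median of +3.7 kcal/mol, and eight of ten lie between +3.1 kcal/mol and +4.6 kcal/mol: this step lies under the lower end of that span. A next step of this class computed alike: its barrier at B3LYP-D3(BJ)/def2-SVP plus the class's median, give or take 0.9 kcal/mol, is what to expect at B3LYP-D3(BJ)/def2-TZVP: it held in eight of ten or more of these steps. For this step the sum did not come within the allowance: 23.3 kcal/mol, 1.0 kcal/mol from its barrier at B3LYP-D3(BJ)/def2-TZVP; with nothing added the two barriers lie 2.7 kcal/mol apart; this step is one of the 77 steps counted.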